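`C[Si](C)(C)[N:7]=[N+:3]=[N-:9].CO[C:8](C)=[CH2:4]`

What happens to the barrier of this azide cycloaddition when the group on C8 is a methoxy group in place of a methyl group?

Good question. Let us begin with the drawings. The azide `C[Si](C)(C)[N:7]=[N+:3]=[N-:9]` carries a trimethylsilyl group on N7, and N9 is its free end. The alkene has a bare methylene end, C4, and a substituted end, C8. C8 bears one methyl group in both members and then the group that varies: methoxy in `[CH2:4]=[C:8](C)OC`, methyl in `[CH2:4]=[C:8](C)C`. Now look at what must happen. N7-C4 forms and N9-C8 forms, closing a ring of five atoms as drawn in `CO[C@@:8]1(C)[CH2:4][N:7]([Si](C)(C)C)[N:3]=[N:9]1`. The varied group stands directly on C8, an atom that gains a bond.

What would one guess from the structures alone? The forecaster reasoned that the oxygen lone pair would push electron density onto C4 and, probably mistakenly, that this would make it a better partner for N7, which is the nucleophilic end of the azide and not the electrophilic one. It reasoned that the oxygen would also stabilise positive charge left on C8. The forecaster expected the filled orbital of the methoxy alkene to lie high and to sit close to the empty orbital of the azide. It expected no such help from the methyl group. The forecaster concluded that the methoxy member would have the lower barrier and guessed a figure for the gap.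

Energies are given in electronic energy at ωB97M-V/def2-TZVP//B3LYP-D3(BJ)/def2-SVP in the gas phase, unless something else is named, and a barrier is counted from the separated molecules. First the direction. The blind forecast that the methoxy member would have the lower barrier does not hold: the barrier in electronic energy above the separated molecules at ωB97M-V/def2-TZVP//B3LYP-D3(BJ)/def2-SVP in the gas phase for the methoxy member, 29.6 kcal/mol, is higher than that for the methyl member, 24.8 kcal/mol. In the calculation, the barrier in electronic energy above the separated molecules at ωB97M-V/def2-TZVP//B3LYP-D3(BJ)/def2-SVP in the gas phase of the methoxy member lies 4.8 kcal/mol above that of the methyl member. The blind forecast of 3.0 kcal/mol for the gap by which the methoxy member would lie below the other, both barriers taken in electronic energy above the separated molecules at ωB97M-V/def2-TZVP//B3LYP-D3(BJ)/def2-SVP in the gas phase, came out 7.8 kcal/mol too large.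

Now we can open up each transition state. Bond orders are Wiberg bond orders in the IAO basis and charges are IAO charges, at B3LYP-D3(BJ)/def2-SVP. The calculation finds that the transition state is early in both members. Next come the forming bonds and the azide nitrogens: the two members are about the same in the mean share of their change in bond order that the two forming bonds have made, the charge on N7, the charge on N9 and the synchronicity, all at the transition state. With that in place, look at C8, the atom that carries the varied group, and compare its charge in the two members. The charge on C8 at the transition state of the methyl member, 0.03 e, is more negative than that at the transition state of the methoxy member, 0.21 e.

Let us follow the step to its end, where the ring stands closed: the reaction energy in electronic energy between the separate, relaxed molecules of the two sides at ωB97M-V/def2-TZVP//B3LYP-D3(BJ)/def2-SVP in the gas phase for the methyl member, -24.2 kcal/mol, is lower than that for the methoxy member, -21.5 kcal/mol. For a second look at the barriers, the barrier in electronic energy above the separated molecules at B3LYP-D3(BJ)/def2-SVP in the gas phase for the methyl member, 18.9 kcal/mol, is lower than that for the methoxy member, 23.5 kcal/mol.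

Finally, return to the methylene end of the alkene, C4: the charge on C4 at the transition state of the methyl member, -0.25 e, is more positive than that at the transition state of the methoxy member, -0.30 e. Does the charge on C4 at the transition state go along with the barrier?

In this pair the lower barrier in electronic energy above the separated molecules at ωB97M-V/def2-TZVP//B3LYP-D3(BJ)/def2-SVP in the gas phase goes with the less negative charge on C4 at the transition state.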